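Start with the groups on the reacting atoms, and read them straight off the drawing: `C=C/[CH:2]=[N+:8](/C)[O-:1].C/[CH:5]=[N:7]/C>>C=C[C@@H:2]1[N:8](C)[O:1][C@@H:5](C)[N:7]1C`. As drawn, from left to right, this step is a 1,3-dipolar cycloaddition of a nitrone to an imine. What sits on the nitrone? C2 carries one hydrogen and a vinyl group, and a double bond joins it to N8. N8 carries a methyl group and O1, with a formal positive charge on N8 and a formal negative charge on O1. And on the imine? C5 carries one hydrogen and a methyl group, N7 carries a methyl group, and a double bond joins C5 to N7. Which bonds must change? Look at the two ends of the nitrone, C2 and O1. C2 takes N7 as a new partner, so C2-N7 forms. O1 takes C5, so O1-C5 forms. You also lose a double bond on each side: C2-N8 drops to a single bond, and N7-C5 drops to a single bond. What does the saddle point look like? There the reacting atoms form a ring of five atoms, endo: the methyl group on C5 points to the side of N8. And what is new in the product? It holds a five-membered ring, N8 and O1 are neutral in it, and C2 and C5 are stereocentres as drawn.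
The two barriers are taken from the separated molecules; one level serves throughout, B3LYP-D3(BJ)/def2-SVP, for geometries and harmonic frequencies too; free energies are for ideal gases at 1 atm each, 298.15 K; in this class two molecules meet at the saddle point. A free energy of activation holds more than the electronic barrier: the changes in zero-point energy and thermal enthalpy, and the entropy change times minus the temperature. In electronic energy the barrier is 18.0 kcal/mol, in free energy 33.0 kcal/mol: this step's correction comes to +15.0 kcal/mol. By itself the entropy term is +14.3 kcal/mol: two molecules that moved freely are one unit at the saddle point, and that motion is now vibration. The class is counted over 64 steps: their median correction is +15.0 kcal/mol, and four in five of them fall between +14.4 kcal/mol and +15.8 kcal/mol; the step told here lies inside that range. For a further step of the class: its electronic barrier plus 15.0 kcal/mol, margin 0.8 kcal/mol: enough in at least four of five counted steps. On this step the rule predicts 33.0 kcal/mol, the calculation finds 33.0 kcal/mol, 0.0 kcal/mol away, inside the margin.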